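Question: for the ring-forming addition `Br/[CH:4]=[CH:1]/[CH:6]=[CH2:9].O=C/[CH:7]=[CH:2]/Cl>>O=C[C@@H:7]1[CH2:9][CH:6]=[CH:1][C@H:4](Br)[C@H:2]1Cl`, how high is the barrier, how long are the two forming bonds at the transition state, and where on the path does that transition state lie?

The forecaster could see the two drawn reactants, the drawn product, the list of bonds that change, and the method and medium in which the answer was wanted. It could see no energy, no distance and no bond order. To fix the names, partner A is `[CH2:9]=[CH:6]/[CH:1]=[CH:4]/Br`, which bears C1, C4, C6 and C9, and partner B is `O=C/[CH:7]=[CH:2]/Cl`, which bears C2 and C7. In the drawn structures C4 carries the bromine and C9 is the methylene end of the four-carbon chain. C2 carries the chlorine and C7 carries the aldehyde group. C9-C7 forms and C4-C2 forms, so a six-membered carbon ring closes, and in the product the two carbons that bear halogens are neighbours.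

The forecaster reasoned that the aldehyde group would pull electrons out of the double bond of the enal and would make C2 the more electrophilic carbon. It thought that the bromine-bearing terminus would be the less nucleophilic end of the chain. The forecaster argued that C4-C2 would join two halogen-bearing carbons that get in each other's way, and that the electronic pairing at that end would be the poorer one. C4-C2 was therefore expected to be the longer of the two forming bonds. The forecaster judged that C9 would be the more nucleophilic terminus and that its unsubstituted surroundings should let C9-C7 be the shorter one. For the barrier, the forecaster thought that the two halogens would push it up while the aldehyde group and the endo arrangement would pull it down. With the ring only partly closed, the transition state was expected to be central.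

Now the calculation, geometry first. The optimised saddle point is endo, with the four-carbon chain s-cis and the reacting atoms in a ring of six, and it carries a single imaginary frequency of 497i cm-1. For the bond to the methylene carbon it has C9-C7 measuring 2.32 Å at the transition state. For this distance, the forecast of 2.15 Å for C9-C7 was 0.17 Å too short. Between the two carbons that bear a halogen, the same structure shows C4-C2 measuring 2.16 Å. The forecast of 2.40 Å for C4-C2 was 0.24 Å too long.

The next question is how high this saddle point lies. As a convention, what follows is electronic energy at ωB97M-V/def2-TZVP on geometries from B3LYP-D3(BJ)/def2-SVP in the gas phase wherever nothing else is named, with each barrier counted from the separated molecules. The climb comes out as a barrier in electronic energy above the separated molecules at ωB97M-V/def2-TZVP//B3LYP-D3(BJ)/def2-SVP in the gas phase that comes to 18.3 kcal/mol. Set against that number, the blind forecast of 20.0 kcal/mol for the barrier in electronic energy above the separated molecules at ωB97M-V/def2-TZVP//B3LYP-D3(BJ)/def2-SVP in the gas phase was 1.7 kcal/mol too high, which counts as a hit.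

The last question is where on the path the saddle point stands. One note on definitions: the bond orders are of Wiberg's kind, in the IAO basis and the charges are IAO charges, at B3LYP-D3(BJ)/def2-SVP. For the forming bonds, C9-C7 stands at 30% of its change in bond order at the transition state, and C4-C2 stands at 40% of its change in bond order. As the calculation counts it, on average the two forming bonds stand at 35% of their change in bond order. On the position of the saddle point, the blind forecast that the transition state would be central does not hold: this is an early transition state.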